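We start with the step on the board: `Cl[B:5](Cl)[C@@H:7]1[CH:9]=[CH:1][CH:6]=[CH:2]1>>Cl[B:5](Cl)[C@H:9]1[CH:7]=[CH:2][CH:6]=[CH:1]1`. The forecaster reasoned that the two sides were one molecule with its labels permuted, so the transition state should sit exactly midway along the path. The forecaster pictured boron bridging C7 and C9, with the two boron-carbon distances equal.

Let us read the drawing before we go on. B5 carries two chlorine atoms and stands on C7, the saturated carbon of a five-membered ring. C7 is joined to C9 and C2 in that ring, and the left side has its double bonds at C9-C1 and C6-C2. On the right, B5 stands on C9. B5-C7 breaks and B5-C9 forms in the same step. C9-C1 and C6-C2 drop to single bonds, while C7-C2 and C1-C6 rise to double bonds.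

As drawn, from left to right, this step is a [1,5]-sigmatropic shift of a boryl group around a cyclopentadiene ring.

The molecules on the two sides of this step are the same, though atoms have changed places: the step is degenerate.

What would make this move easy? The forecaster reasoned that the empty orbital on boron should be the answer. As B5-C7 stretched, that orbital should accept electron density from the C9-C1 double bond, and the group should never leave as a free fragment. The forecaster argued that the two chlorine atoms would partly fill the empty orbital, and that boron would then be a weaker acceptor with a somewhat raised barrier. The forecaster inferred a value for the barrier from these two effects. The forecaster assumed that both partial bonds should stretch by the same fraction beyond a normal boron-carbon single bond. One length should then serve for B5-C7 and B5-C9.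

Now we leave those expectations on the board and turn to the calculation. What sits between the two ends? The optimised saddle point has a single imaginary frequency of 285i cm-1. The path has a single stage.

We take the old bond next. The path opens with B5-C7 at 1.58 Å at the reactant end of the path. The saddle point then has B5-C7 at 1.75 Å at the transition state. The forecast of 1.90 Å for B5-C7 was 0.15 Å too long, which counts as a hit.

Now the new bond. At the saddle point we read B5-C9 at 1.75 Å. The forecast of 1.90 Å for B5-C9 was 0.15 Å too long, which counts as a hit. The path closes with B5-C9 at 1.58 Å at the product end of the path.

How far has each bond come by the saddle point? For that question we fix our terms: by bond order is meant the Wiberg bond order in the IAO basis, by charge the IAO charge, at B3LYP-D3(BJ)/def2-SVP. The two boron-carbon contacts stand at a B5-C9 bond order of 0.57 at the transition state and a B5-C7 bond order of 0.57. Around the ring we write down a C7-C2 bond order of 1.27 and a C9-C1 bond order of 1.27. The other pair on the ring comes to a C1-C6 bond order of 1.45 and a C6-C2 bond order of 1.45. On the scale of progress, B5-C9 has covered 58% of the way to its product bond order. B5-C7 has covered 43% of the way to its product bond order. At the transition state, B5-C7 is less advanced than B5-C9. Turning to the motion at the saddle point, of the stretching of the two forming and breaking bonds in the imaginary mode, B5-C9 makes up 50%. On average the two forming and breaking bonds stand at 50% of their change in bond order at the transition state, and the calculation has a synchronicity of 0.85 at the transition state. On where the saddle point stands along the path, the blind forecast that the transition state would be central holds: the saddle point is central.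

Last comes the height of the climb. The level is ωB97M-V/def2-TZVP//B3LYP-D3(BJ)/def2-SVP in the gas phase and the energies are given in electronic energy, unless something else is named; a barrier is counted from the reactant at its lowest located minimum. Between the two sides the calculation places a 0.0 kcal/mol reaction energy in electronic energy between the separate, relaxed molecules of the two sides at ωB97M-V/def2-TZVP//B3LYP-D3(BJ)/def2-SVP in the gas phase. For the climb itself, the calculation gives a barrier of 6.7 kcal/mol in electronic energy above the reactant at its lowest located minimum at ωB97M-V/def2-TZVP//B3LYP-D3(BJ)/def2-SVP in the gas phase. The blind forecast of 11.0 kcal/mol for the barrier in electronic energy above the reactant at its lowest located minimum at ωB97M-V/def2-TZVP//B3LYP-D3(BJ)/def2-SVP in the gas phase was 4.3 kcal/mol too high.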